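`[CH:3]#[N+:9][NH-:2].CC[C:5](C)=[CH2:4]`

Two bonds have to be made, C3-C5 and N2-C4, and no bond is drawn as breaking. C3-N9 drops from a triple bond to a double bond, and C5-C4 drops from a double bond to a single bond. The whole change is written `[CH:3]#[N+:9][NH-:2].CC[C:5](C)=[CH2:4]>>CC[C@:5]1(C)[CH:3]=[N:9][NH:2][CH2:4]1`. One partner, `[CH:3]#[N+:9][NH-:2]`, is an open chain of three heavy atoms with no carbon substituent. In it, C3 carries one hydrogen, N9 carries a formal positive charge and no hydrogen, and N2 carries one hydrogen and a formal negative charge, so the molecule as a whole is neutral. The other partner, `CC[C:5](C)=[CH2:4]`, is a hydrocarbon of five carbon atoms with one carbon-carbon double bond at the end of its chain. C4 is the methylene end of that double bond and carries two hydrogens. C5 carries no hydrogen; a methyl group and an ethyl group sit on it. The product `CC[C@:5]1(C)[CH:3]=[N:9][NH:2][CH2:4]1` contains a five-membered ring of three carbon atoms and two neighbouring nitrogen atoms. Going round this ring, the atoms stand in the order C5, C3, N9, N2, C4. Three of the ring atoms, C3, N9 and N2, come from one partner, and the other two, C4 and C5, come from the other. The product contains every atom of both partners, and no hydrogen moves from one atom to another. The methyl and ethyl groups both stay on C5, which becomes a quaternary ring carbon bearing four different substituents and is drawn with one defined configuration. C3 keeps its hydrogen, N2 keeps its hydrogen, and C4 remains a methylene group. The formal charges on N9 and N2 are absent from the product. As drawn, this reaction is a 1,3-dipolar cycloaddition of a nitrile imine to an alkene; a card of that class is counted over 33 such reactions that we have computed ourselves, each with a path that joins its two ends; all of them are computed here along the path that bonds the substituted carbon of the alkene to the carbon end of the dipole, and pair a nitrile imine with a 1,1-disubstituted alkene, allene, a doubly activated cyclic alkene or a doubly activated open-chain alkene. A barrier counts from the separated molecules; all energies are electronic, at ωB97M-V/def2-TZVP//B3LYP-D3(BJ)/def2-SVP in the gas phase. On the card the middle eight tenths of the barriers run from 3.4 kcal/mol to 11.7 kcal/mol, around a median of 7.8 kcal/mol. How far such an estimate carries, the members show: left out in turn and given the median of the others, they are missed by 3.2 kcal/mol on the mean; for 39% of them the estimate lies within two kcal/mol. Left out in its turn, this reaction is given 7.7 kcal/mol. The calculation gives a barrier of 11.6 kcal/mol. That lies at the upper edge of the span of the card's middle eight tenths. The estimate is 3.9 kcal/mol too low; this miss is larger than the card's mean error, 3.2 kcal/mol. At the saddle point, C3-C5: between 2.29 Å and 2.45 Å in eight of ten of the card's reactions, 2.35 Å by the card's estimate, 2.29 Å in the calculation; N2-C4: between 2.18 Å and 2.43 Å in eight of ten of the card's reactions, 2.36 Å by the card's estimate, 2.41 Å in the calculation. The saddle point is early, judged by how far the bond changes have come.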